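Exam question: what does the barrier of the step `N#C[C:6]#[N+:7][N-:2]c1ccccc1.[CH2:3]=[O:4]>>N#C[C:6]1=[N:7][N:2](c2ccccc2)[CH2:3][O:4]1` come to, and in how many ways can it be quoted?

The bonds C6-O4 and N2-C3 have to form. O4-C3 drops to a single bond, and C6-N7 goes from the triple bond drawn in `N#C[C:6]#[N+:7][N-:2]c1ccccc1` to the double bond drawn in the ring. The product is a five-membered ring of C6, N7, N2, C3 and O4, with the cyano group on C6 and the phenyl group on N2. As drawn, from left to right, this step is a 1,3-dipolar cycloaddition of a nitrile imine to a carbonyl group.

One saddle point joins these two ends, yet its height can be quoted in several ways. Which kind of energy is quoted? From which starting point is it counted? How far does the number move when either choice changes?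

For the reference value, the level is ωB97M-V/def2-TZVP//B3LYP-D3(BJ)/def2-SVP in the gas phase, the energies are given in electronic energy and a barrier is counted from the separated molecules, unless something else is named. The calculation finds a barrier of 3.4 kcal/mol above the separated molecules, in electronic energy at ωB97M-V/def2-TZVP//B3LYP-D3(BJ)/def2-SVP in the gas phase.

The kinds of energy now come one by one. Zero-point energy enters the count next, and the step shows a barrier of 4.8 kcal/mol above the separated molecules, in electronic energy with zero-point energy at ωB97M-V/def2-TZVP//B3LYP-D3(BJ)/def2-SVP in the gas phase. Enthalpy comes after it, with a barrier of 4.0 kcal/mol above the separated molecules, in enthalpy at ωB97M-V/def2-TZVP//B3LYP-D3(BJ)/def2-SVP in the gas phase. Free energy takes the next place, and the step arrives at a barrier of 15.3 kcal/mol above the separated molecules, in free energy (harmonic, 1 atm) at ωB97M-V/def2-TZVP//B3LYP-D3(BJ)/def2-SVP in the gas phase. The treatment of the low modes is the next choice, and it brings a barrier of 15.9 kcal/mol above the separated molecules, in free energy (low modes after Grimme, 1 atm) at ωB97M-V/def2-TZVP//B3LYP-D3(BJ)/def2-SVP in the gas phase. The standard state of a free energy for dissolved species is the fixed concentration of each species to which that free energy refers. With a concentration as the reference, the harmonic treatment gives a barrier of 13.4 kcal/mol above the separated molecules, in free energy (harmonic, 1 M) at ωB97M-V/def2-TZVP//B3LYP-D3(BJ)/def2-SVP in the gas phase. The low-mode treatment on the same reference yields a barrier of 14.0 kcal/mol above the separated molecules, in free energy (low modes after Grimme, 1 M) at ωB97M-V/def2-TZVP//B3LYP-D3(BJ)/def2-SVP in the gas phase.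

The other question is the starting point. The two partners also form a complex, and that minimum at the reactant end of the path is a second zero. That second zero brings a barrier of 7.7 kcal/mol above the complex of the two partners, in electronic energy at ωB97M-V/def2-TZVP//B3LYP-D3(BJ)/def2-SVP in the gas phase. The free-energy value on that zero is a barrier of 9.6 kcal/mol above the complex of the two partners, in free energy (low modes after Grimme, 1 M) at ωB97M-V/def2-TZVP//B3LYP-D3(BJ)/def2-SVP in the gas phase.

How far apart do the two zeros lie with the functional of the geometry optimisation? Counted from the complex of the two partners the barrier in electronic energy at B3LYP-D3(BJ)/def2-SVP in the gas phase is 5.0 kcal/mol higher than counted from the separated molecules. The depth of the complex is no sharp number here: in a double-zeta basis close partners borrow each other's basis functions, and that lowers both the complex and the transition state by a few kcal/mol against the separated molecules.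

Where does the step lead? The path ends at `N#CC1=NN(c2ccccc2)CO1`. The path has a reaction energy that comes to -46.6 kcal/mol between the minima at the two ends of the path, in electronic energy at B3LYP-D3(BJ)/def2-SVP in the gas phase. The step shows a reaction energy that comes to -56.2 kcal/mol between the minima at the two ends of the path, in electronic energy at ωB97M-V/def2-TZVP//B3LYP-D3(BJ)/def2-SVP in the gas phase.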